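Let us start with what we can read off the board. Our reactant is `C/[CH:5]=[CH:4]/[CH2:7][O:9]/[CH:3]=[CH:1]\C1CCCC1`. At one end of the chain a methyl group sits on C5, and C5 is double-bonded to C4. C4 carries the methylene carbon C7, and C7 is joined to the ether oxygen O9. On the other side of O9 stands C3, double-bonded to C1, and C1 carries a cyclopentyl ring of five carbons. Each end of the chain has one substituent, then: methyl on C5 and cyclopentyl on C1. The double bonds are drawn differently as well. The methyl group and C7 lie trans across C4-C5, while O9 and the cyclopentyl ring lie cis across C1-C3.

Now we count along the chain: C1, C3, O9, C7, C4, C5. In the reaction C1-C5 forms and O9-C7 breaks. C3-O9 rises to a double bond, as does C7-C4, and C1-C3 and C4-C5 each drop to a single bond. The whole change reads `C/[CH:5]=[CH:4]/[CH2:7][O:9]/[CH:3]=[CH:1]\C1CCCC1>>C[C@@H:5]([CH:4]=[CH2:7])[C@@H:1](C1CCCC1)[CH:3]=[O:9]`.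

Where is the fork, then? The two paths change the very same bonds. What differs is the name of the shape that the ring of six reacting atoms takes at the transition state: boat on one path, chair on the other. The boat path ends in `[CH2:7]=[CH:4][C@H:5](C)[C@H:1]([CH:3]=[O:9])C1CCCC1` and the chair path ends in `[CH2:7]=[CH:4][C@H:5](C)[C@@H:1]([CH:3]=[O:9])C1CCCC1`, and these two products differ in their configuration at C1.

What might the structures alone lead us to expect? The forecaster reasoned that the chair would stagger the forming and breaking bonds. The forecaster argued that the boat would set the two pi systems on top of one another and, mistakenly, that it would bring the methyl and cyclopentyl groups close; with a trans and a cis double bond, a boat lines each of these groups up with a hydrogen instead. The cis geometry on the oxygen side should put the cyclopentyl group in a pseudo-axial position in the chair, at some cost. The forecaster judged that the chair would still keep the methyl group pseudo-equatorial. The forecaster expected that the chair path would have the lower barrier. The forecaster also guessed a size for the gap and expected that pseudo-axial cost to trim it.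

What follows is electronic energy at ωB97M-V/def2-TZVP on geometries from B3LYP-D3(BJ)/def2-SVP in the gas phase wherever nothing else is named, with each barrier counted from the reactant at its lowest located minimum. On the two barriers: the blind forecast that the chair path would have the lower barrier holds: the barrier in electronic energy above the reactant at its lowest located minimum at ωB97M-V/def2-TZVP//B3LYP-D3(BJ)/def2-SVP in the gas phase on the chair path, 32.9 kcal/mol, is lower than that on the boat path, 36.3 kcal/mol. The blind forecast of 3.0 kcal/mol for the gap by which the chair path would lie below the other, both barriers taken in electronic energy above the reactant at its lowest located minimum at ωB97M-V/def2-TZVP//B3LYP-D3(BJ)/def2-SVP in the gas phase, came out 0.4 kcal/mol too small, which counts as a hit.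

Let us walk each path to its transition state and look at the two bonds that form and break. By bond order is meant the Wiberg bond order in the IAO basis, at B3LYP-D3(BJ)/def2-SVP. We take the boat side to start with, and there O9-C7 is further along than C1-C5 at the boat transition state. Turning to the chair side, O9-C7 is further along than C1-C5 at the chair transition state. Where on the path do the two saddle points stand? The transition state is central in both paths.

And what of the two products at the far end? The reaction energy in electronic energy between the separate, relaxed molecules of the two sides at ωB97M-V/def2-TZVP//B3LYP-D3(BJ)/def2-SVP in the gas phase on the boat path, -15.5 kcal/mol, and that on the chair path, -15.6 kcal/mol, are about the same.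

Now we can set the two paths against each other. The chair path is favoured over the boat path, of the paths computed, and the barrier in electronic energy above the reactant at its lowest located minimum at ωB97M-V/def2-TZVP//B3LYP-D3(BJ)/def2-SVP in the gas phase of the chair path lies 3.4 kcal/mol below that of the boat path.

How do the two transition states compare, bond by bond? The two paths are about the same in the mean share of their change in bond order that the two forming and breaking bonds have made, the share of its change in bond order that C1-C5 has made and the share of its change in bond order that O9-C7 has made, all at the transition state. Synchronicity is the next thing to put up beside these shares. The synchronicity at the chair transition state, 0.66, is larger than that at the boat transition state, 0.58. Last on the board, the barrier in electronic energy above the reactant at its lowest located minimum at B3LYP-D3(BJ)/def2-SVP in the gas phase on the chair path, 26.6 kcal/mol, is lower than that on the boat path, 29.5 kcal/mol.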